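`CC[C:4]#[N+:6][S-:3].CCS(=O)(=O)[C:2]#[N:8]`

How much does the group on C4 matter to a reaction that joins two molecules into one ring? Four members of one series put that question, and a sceptic takes it apart before answering any of it: what differs in the drawing, what differs in the energies, and what differs in the geometry at the saddle point.

The drawing comes first, and the ethyl member can stand for all four: `CC[C:4]#[N+:6][S-:3].CCS(=O)(=O)[C:2]#[N:8]>>CCS(=O)(=O)[c:2]1[s:3][n:6][c:4](CC)[n:8]1`. One partner, `CC[C:4]#[N+:6][S-:3]`, carries a chain of C4, N6 and S3, with a triple bond between C4 and N6, a positive formal charge on N6 and a negative one on S3. The other partner, `CCS(=O)(=O)[C:2]#[N:8]`, is a cyano group, C2 triple-bonded to N8, on the sulfur of an ethylsulfonyl group. Two bonds form as drawn, C4-N8 and S3-C2, and no bond breaks in the drawing. The chain and the cyano group thus meet end to end: C4 takes up N8, and S3 takes up C2. The drawn product, `CC[c:4]1[n:6][s:3][c:2](S(=O)(=O)CC)[n:8]1`, holds a five-membered ring of one sulfur, two nitrogens and two carbons. The triple bonds C4-N6 and N8-C2 of the reactants are ring bonds there.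

What, then, differs from member to member? The sulfonyl partner is the same molecule throughout, and the reacting atoms carry the same labels. Beside the ethyl member stand the methoxymethyl member, `COC[C:4]#[N+:6][S-:3]`, the 1,3-dioxolan-2-yl member, `[S-:3][N+:6]#[C:4]C1OCCO1`, and the (methoxycarbonyl)methyl member, `COC(=O)C[C:4]#[N+:6][S-:3]`. The varied group sits directly on a reacting atom: C4, the atom that takes up N8. S3 stands at the other end of the chain, two bonds from C4. In all four members the atom bound to C4 is a saturated carbon, and the drawings part ways one atom out. Sorted by what stands two bonds from C4, the members fall into two groups. The methoxymethyl member has one oxygen there and the 1,3-dioxolan-2-yl member has two. In the 1,3-dioxolan-2-yl group those two oxygens belong to a five-membered ring of its own. The ethyl member has a methyl carbon at that place, and the (methoxycarbonyl)methyl member has its ester carbon, with the ester oxygens one bond out from there.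

Does that sorting of the drawings show up in the energies? A barrier means nothing until its yardstick is fixed. For everything that now comes, unless the sentence names something else, read every energy as electronic energy at ωB97M-V/def2-TZVP on geometries from B3LYP-D3(BJ)/def2-SVP in the gas phase and every barrier as measured from the separated molecules.

How high is the barrier in each member? In the calculation the four stand, in rising order of the barrier in electronic energy above the separated molecules at ωB97M-V/def2-TZVP//B3LYP-D3(BJ)/def2-SVP in the gas phase: the (methoxycarbonyl)methyl member, -2.3 kcal/mol, and the 1,3-dioxolan-2-yl member, -2.3 kcal/mol, and the ethyl member, -1.9 kcal/mol, and the methoxymethyl member, -1.5 kcal/mol, about the same. What is the distance between those values? The series spans a range of 0.8 kcal/mol between the lowest and the highest value of the barrier in electronic energy above the separated molecules at ωB97M-V/def2-TZVP//B3LYP-D3(BJ)/def2-SVP in the gas phase in the series. A sceptic asks at once whether that spread depends on the energy method. The geometry calculation supplies energies of its own, and these span a range of 1.5 kcal/mol between the lowest and the highest value of the barrier in electronic energy above the separated molecules at B3LYP-D3(BJ)/def2-SVP in the gas phase in the series.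

The barrier is one quantity, and the next has to be taken on its own. Does the reaction energy change from member to member along with the barrier? The two sides of each reaction are the drawn reactants and the drawn product, here `CCS(=O)(=O)c1nc(COC)ns1` for the methoxymethyl member, `CCS(=O)(=O)c1nc(C2OCCO2)ns1` for the 1,3-dioxolan-2-yl member and `CCS(=O)(=O)c1nc(CC(=O)OC)ns1` for the (methoxycarbonyl)methyl member. The energies between those two sides stand, in rising order of the reaction energy in electronic energy between the separate, relaxed molecules of the two sides at ωB97M-V/def2-TZVP//B3LYP-D3(BJ)/def2-SVP in the gas phase: the (methoxycarbonyl)methyl member, -69.1 kcal/mol, and the 1,3-dioxolan-2-yl member, -68.6 kcal/mol, about the same; the methoxymethyl member, -66.6 kcal/mol; the ethyl member, -65.4 kcal/mol.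

That leaves the saddle point itself. Which distances tell how close the partners have come? There are two to ask about, C4-N8 and S3-C2, the bonds being made. The partners face each other across 2.39 Å for C4-N8 and 2.39 Å for S3-C2 at the transition state of the ethyl member. The same two gaps come to 2.35 Å for C4-N8 and 2.40 Å for S3-C2 at the transition state of the methoxymethyl member. They come to 2.42 Å for C4-N8 and 2.39 Å for S3-C2 at the transition state of the 1,3-dioxolan-2-yl member, and to 2.35 Å for C4-N8 and 2.41 Å for S3-C2 at the transition state of the (methoxycarbonyl)methyl member.

A distance in ångström leaves open how much of a bond exists at that point, and a second measure is needed for it. By bond order is meant the Wiberg bond order in the IAO basis, at B3LYP-D3(BJ)/def2-SVP. Progress here is the share of a bond's whole change in bond order reached at the saddle point, counted between reactants and product. How far have the two new bonds come in the ethyl member? C4-N8 stands at 11% of its change in bond order at the transition state of the ethyl member, and S3-C2 stands at 23% of its change in bond order.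

Oxygen stands two bonds from C4 in the next two members. C4-N8 stands at 13% of its change in bond order at the transition state of the methoxymethyl member, and S3-C2 stands at 23% of its change in bond order. C4-N8 stands at 11% of its change in bond order at the transition state of the 1,3-dioxolan-2-yl member, and S3-C2 stands at 23% of its change in bond order.

One member remains, the one with the ester group. C4-N8 stands at 12% of its change in bond order at the transition state of the (methoxycarbonyl)methyl member, and S3-C2 stands at 24% of its change in bond order.

Where on the path does all this place the saddle point? The transition state is early in all four members.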